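How hard is it for this alkyne to take up the anisyl azide, and what does the transition state look like?

Begin with the drawn structures: `c12ccc(cc2CC[C@H](C1)[C@@H]1CC[C@@](C1(C)C)(O)[C:1]#[CH:3])OC.c1cc(ccc1[N:9]=[N+:2]=[N-:7])OC>>c1cc(-[n:9]2[c:1]([C@]3(C([C@@H](CC3)[C@H]3Cc4c(cc(OC)cc4)CC3)(C)C)O)[cH:3][n:7][n:2]2)ccc1OC`. On the left stands the substrate, a tertiary alcohol whose ring carbon carries both the hydroxyl group and the alkyne. C1 is the alkyne carbon bonded to that ring carbon, and C3 is the terminal alkyne carbon with its hydrogen. The neighbouring ring carbon carries two methyl groups. The anisyl azide has three nitrogens in a row: N9 on the benzene ring, N2 in the middle and N7 at the tip. On the right the two molecules have become one. C3-N7 forms, C1-N9 forms, and the new ring holds C1, C3, N7, N2 and N9. N9 keeps the anisyl ring, C1 keeps the carbinol carbon, and C3 keeps its hydrogen.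

As drawn, the step is a cycloaddition of an azide to a terminal alkyne that gives the 1,5-triazole.

Let us take the forecast first. The forecaster had the structures, the changing bonds, the method and what was asked, but no number. The forecaster reasoned that the azide would have to bend strongly and the alkyne would have to lose linearity before much bonding was repaid. The forecaster judged that neither partner was strongly activated. The anisyl group should offer little help, and the hydroxyl group should withdraw only weakly. The forecaster assumed that dispersion and perhaps a weak hydroxyl contact would stabilise the partners lying together. Those contacts should be partly lost at the saddle point. The forecaster expected this regiochemistry to force N9 toward the quaternary carbinol carbon, and that should add to the barrier. The forecaster expected C3-N7 to advance further at the unencumbered terminal carbon. C1-N9 should be held back by the carbinol group and the aryl ring.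

Now for the calculation. The origin of energies and structures is OrbMol v2, a neural network potential. The potential stands in for ωB97M-V/def2-TZVPD. Geometries and energies both carry a correction from a small network trained on related steps at the potential's target DFT level. Gas-phase electronic energy is meant, counted from the complex of both partners.

This addition has a 31.2 kcal/mol barrier. The blind guess of 25.0 kcal/mol for the barrier lay 6.2 kcal/mol too low. For the step as a whole the calculation yields a -56.7 kcal/mol reaction energy, from start to end of the path. Just one starting arrangement and conformer of the partners was followed.

Next comes the transition state itself. Charges and Wiberg bond orders are those of GFN2-xTB. Charge moves between the partners: the substrate has given up electron density at the saddle point, and the anisyl azide has taken up electron density at the saddle point. Within the partners the optimised structure shows C3-C1 with a bond order of 2.56 at the saddle point and N2-N7 with a bond order of 2.04.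

Take the new bond at the terminal carbon. The saddle point has C3-N7 at 2.05 Å. The guess of 2.00 Å for C3-N7 was 0.05 Å too short. The same picture has C3-N7 with a bond order of 0.31, and the product has a C3-N7 length of 1.35 Å at the end of the path.

The bond at the carbinol side remains. The saddle point shows C1-N9 with a bond order of 0.22 at the saddle point, and the product shows C1-N9 of length 1.36 Å at the path's end. As for its distance, the saddle point has a C1-N9 distance of 2.23 Å at the saddle point, and the guess of 2.30 Å for C1-N9 was 0.07 Å too long. Not drawn is a hydrogen bond at the start, from a hydroxyl hydrogen of the substrate to N9.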